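The reactant `COC(=O)[C:8]1(C(=O)OC)[CH2:3][N:9]1c1cc(F)cc(F)c1` is a three-membered ring of one nitrogen and two carbons. Two methyl ester groups sit on C8, C3 is a methylene carbon with its two hydrogens, and N9 bears a difluorophenyl group. Both carbons of the ring are bonded to N9 and to each other, and the ester groups stand directly on one end of that carbon-carbon bond. The step as drawn is `COC(=O)[C:8]1(C(=O)OC)[CH2:3][N:9]1c1cc(F)cc(F)c1>>COC(=O)[C-:8](C(=O)OC)[N+:9](c1cc(F)cc(F)c1)=[CH2:3]`.

The step drawn here, read from left to right, is a ring opening of an aziridine to an azomethine ylide.

In what follows, by bond order is meant the Wiberg bond order in the IAO basis, by charge the IAO charge, at B3LYP-D3(BJ)/def2-SVP.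

The drawing names one bond that is lost: C8-C3 breaks. N9-C3 rises to a double bond, and the product carries a formal positive charge on N9 and a formal negative charge on C8. The aryl group stays on N9 and both ester groups stay on C8. What the drawn structures settle is the connectivity; they leave open how far each change has gone at the saddle point. How long is the breaking bond there? How much of its bond order remains, and what has become of N9-C3 by that point? Where between the two ends of the path does the saddle point lie? How do the charges on C8 and C3 differ between the reactant and the saddle point? And how high is the climb, and where does the step end?

The optimised structures show C8-C3 measuring 1.51 Å at the reactant end of the path and C8-C3 measuring 2.03 Å at the transition state. The bond orders of the saddle-point structure give C8-C3 with a bond order of 0.50 and N9-C3 with a bond order of 1.27. As a measure of progress, C8-C3 has made 58% of its change in bond order. Along the path as a whole, the saddle point is central.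

The calculation assigns a charge of 0.02 e on C8 at the reactant end of the path and a charge of -0.08 e on C8 at the transition state. The other end of the breaking bond has a charge of -0.14 e on C3 at the reactant end of the path and a charge of -0.08 e on C3 at the transition state.

That leaves the energy of the step. Energies are given in electronic energy at ωB97M-V/def2-TZVP//B3LYP-D3(BJ)/def2-SVP in the gas phase, unless something else is named, and a barrier is counted from the reactant at its lowest located minimum. The climb to the saddle point comes out as a 35.8 kcal/mol barrier in electronic energy above the reactant at its lowest located minimum at ωB97M-V/def2-TZVP//B3LYP-D3(BJ)/def2-SVP in the gas phase. The step ends with a 14.2 kcal/mol reaction energy in electronic energy between the separate, relaxed molecules of the two sides at ωB97M-V/def2-TZVP//B3LYP-D3(BJ)/def2-SVP in the gas phase.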